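Student: In `Cc1n[n:1][c:6]([CH3:5])o1>>Cc1n[n:1]([CH3:5])[c-:6][o+]1`, what has to happen for the methyl group to change places, and how high is the climb?

Tutor: Look at the ring of three atoms in which the bonds change: N1, C5 and C6. N1 and C6 are neighbours in the five-membered ring of the reactant `Cc1n[n:1][c:6]([CH3:5])o1`, and C5 is the methyl carbon that hangs on C6. In the product `Cc1n[n:1]([CH3:5])[c-:6][o+]1` the same methyl carbon hangs on N1. Two bonds change between the two drawings. C5-C6 breaks. C5-N1 forms. The five-membered ring itself keeps all its atoms, and the other methyl group, on the ring carbon beyond the oxygen, takes no part.

What sits next to the reacting atoms? C6 lies between N1 and the ring oxygen. In the product it has no substituent and is drawn with a negative formal charge, while the oxygen beside it is drawn with a positive one.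

That leaves several questions open. How long are the two bonds to C5 at the saddle point? How far has each changed? Does the saddle point look like the reactant or like the product?

On the distances, the calculation gives 1.86 Å for C5-N1 and 1.92 Å for C5-C6 at the transition state. To speak of how far the bonds have come we need a convention: charges are IAO charges and bond orders are Wiberg bond orders in the IAO basis, at B3LYP-D3(BJ)/def2-SVP on the data set's geometries. By that count the calculation finds that C5-N1 stands at 49% of its change in bond order at the transition state, and that C5-C6 stands at 54% of its change in bond order. On the position of the saddle point between the two drawings, the transition state is central.

Does the negative charge drawn on C6 in the product already show at the saddle point? The calculation gives C6 with a charge of 0.02 e at the transition state, beside C5 with a charge of -0.28 e.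

Now the energies, and a word on how they are counted: what follows is electronic energy at B3LYP-D3/TZVP in the gas phase wherever nothing else is named, with each barrier counted from the reactant as the data set optimised it on its own. The energies are the RGD1 data set's own, at B3LYP-D3/TZVP; the set assigned the saddle point to this reaction with a trained classifier and reports no path followed from it at a DFT level; bond orders and charges are ours, at B3LYP-D3(BJ)/def2-SVP on the data set's geometries. For the climb you asked about, the calculation gives a barrier of 88.1 kcal/mol in electronic energy at B3LYP-D3/TZVP in the gas phase (above the reactant as the data set optimised it on its own). How do the two sides compare? The calculation gives a reaction energy of 31.0 kcal/mol in electronic energy at B3LYP-D3/TZVP in the gas phase (between the molecules of the two sides, each as the data set optimised it on its own). For the way back, with the methyl group returned to C6, it gives a reverse barrier of 57.2 kcal/mol in electronic energy at B3LYP-D3/TZVP in the gas phase (above the product as the data set optimised it on its own).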